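Begin at the reactant end of the path, where there are two separate molecules and no bond has started to change. The whole change, with the reacting atoms labelled, is `O=[C:2]=[CH:1]Cl.CCOC[CH:8]=[O:6]>>CCOC[C@@H:8]1[C@@H:1](Cl)[C:2](=O)[O:6]1`. As drawn, from left to right, this step is a [2+2] cycloaddition of a ketene with a carbonyl compound to a beta-lactone.

What are the two molecules? The first is chloroketene, `O=[C:2]=[CH:1]Cl`. C2 is its central carbon, with a double bond to C1 and a double bond to an oxygen atom that carries no label. C1 bears one chlorine atom and one hydrogen atom. The second is ethoxyacetaldehyde, `CCOC[CH:8]=[O:6]`. Its carbonyl group is C8 double-bonded to O6. C8 bears one hydrogen atom and a methylene group, and that methylene group is joined to the oxygen of an ethoxy group.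

Which atoms join? Two bonds form, both between the molecules. C1 of the ketene bonds to C8 of the aldehyde, and C1-C8 is the new carbon-carbon bond. C2 of the ketene bonds to O6 of the aldehyde, and C2-O6 is the new carbon-oxygen bond.

What becomes of the double bonds? C1-C2 drops to a single bond. C8-O6 drops to a single bond. No bond breaks as drawn. The double bond from C2 to its unlabelled oxygen stands on both sides of the arrow, and in the product it is a carbonyl group.

What is the product? It is `CCOC[C@@H:8]1[C@@H:1](Cl)[C:2](=O)[O:6]1`. Its ring has four members, three carbon atoms and one oxygen atom. Going round, the ring runs from C8 to C1, on to C2, on to O6 and back to C8.

What do the reacting atoms bear at the end? C1 still bears its chlorine and its hydrogen, and C8 still bears its hydrogen and the ethoxymethyl chain. The chlorine and the ethoxymethyl chain therefore stand on neighbouring ring carbons, and C1 and C8 each have a defined configuration as drawn. C2 bears the carbonyl oxygen, and O6 has its two ring bonds and nothing beyond them.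

A bond's progress is the share made of its change in Wiberg bond order from end to end of the path; the energies, electronic, in the gas phase, at B3LYP-D3(BJ)/def2-SVP, count from the complex of the two partners. 19.4 kcal/mol is the barrier, -30.3 kcal/mol the reaction energy. The saddle point has C1-C8 at 2.35 Å (bond order 0.27) and C2-O6 at 1.78 Å (bond order 0.44). At the saddle point the two forming bonds have come 34% of their way on the mean; its class, 342 steps computed alike, has a median of 34%, with eight of ten from 29% to 41%: this step lies inside that span. Cut in two at their median reaction energy, -30.7 kcal/mol, these steps part so: the more downhill half has its saddle points at a median of 32%, the other half at 36%: 4 points apart, the more downhill half the less far along, but step by step the tie is weak (a correlation of +0.33 between reaction energy and progress; under +0.50): in this class the two halves do not part clearly; this step is of the less downhill half. Three classes, computed alike and ordered by their median reaction energies, each with that median and, behind it, the median of how far the bonds have come at its saddle points: a 1,3-dipolar cycloaddition of an azomethine imine to an alkene, 120 steps: -37.5 kcal/mol, 31%; this step's class, 342 steps: -30.7 kcal/mol, 34%; a [2+2] cycloreversion of a beta-lactam to an alkene and an isocyanate, 34 steps: +13.8 kcal/mol, 66%. Eight of ten or more of the steps of this step's class keep within 7 points of its median; allow for as much on a next step of the class.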